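Which bonds change in this step, and how high is its barrier?

Begin with the drawing, `COc1cccc(/[CH:7]=[CH:5]\[CH2:8][SiH3:9])c1>>COc1cccc([C@@H:7]([CH:5]=[CH2:8])[SiH3:9])c1`, and with what sits on its reacting atoms. As drawn, from left to right, this step is a 1,3-silyl shift of an allylsilane.

In the reactant, C7 carries one hydrogen and the aromatic ring, and that ring has a methoxy group meta to C7. C5 carries one hydrogen and has two carbon neighbours, C7 and C8. A double bond joins C7 and C5. It is drawn cis, with the aromatic ring and C8 on the same side. C8 is a methylene carbon, bonded to C5 and to Si9. Si9 belongs to a silyl group with three hydrogens, and C8 is its one link to the rest of the molecule. So C7, C5 and C8 form an unbranched chain of three carbons, with the aromatic ring at the C7 end and silicon at the C8 end.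

Four bonds are involved. Si9-C8 breaks and Si9-C7 forms, so the silyl group ends up on the carbon that bears the aromatic ring. Between those two carbons, C5-C7 drops to a single bond and C8-C5 rises to a double bond. The ring and its methoxy group stand outside this list of bonds, and each side of the reaction has one bond to silicon and one double bond in the chain.

New in the product, `[CH2:8]=[CH:5][C@@H:7]([SiH3:9])c1cccc(OC)c1`, is the vinyl group made of C5 and C8, with C8 now a terminal methylene carbon. C7 now bears a hydrogen, the aromatic ring, the silyl group and C5, four different groups, and the drawing gives this stereocentre one definite configuration.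

Both barriers are electronic energies in the gas phase, counted from the reactant at its lowest located minimum, on geometries from B3LYP-D3(BJ)/def2-SVP. 48.9 kcal/mol at B3LYP-D3(BJ)/def2-SVP, 47.5 kcal/mol at B3LYP-D3(BJ)/def2-TZVP: this step's barrier moves by -1.4 kcal/mol between the two. Its class, 138 steps computed alike, has a median of -1.3 kcal/mol for that change, with eight of ten from -1.6 kcal/mol to -0.9 kcal/mol: this step lies inside that span. Add the class's median to a barrier at B3LYP-D3(BJ)/def2-SVP: in eight of ten or more of these steps the sum lay within 0.4 kcal/mol of the barrier at B3LYP-D3(BJ)/def2-TZVP; on a next step of the class allow for as much. For this step the sum is 47.6 kcal/mol and the barrier at B3LYP-D3(BJ)/def2-TZVP 47.5 kcal/mol: 0.1 kcal/mol apart, within the allowance; without the median added the miss is 1.4 kcal/mol; this step is one of the 138 steps counted.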